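`C[CH:1]=[N+:7]=[N-:9].c1coc([C:3]#[CH:2])c1`

The drawn structures settle which groups sit on the atoms that react. In one partner, C1 carries a methyl group and one hydrogen and is doubly bonded to N7, which bears a formal positive charge; N7 is doubly bonded in turn to the terminal N9, which bears a formal negative charge. In the other partner, C2 carries one hydrogen and is triply bonded to C3, and C3 carries a furan ring, attached through the ring carbon next to the oxygen. C1 and C3 each carry a carbon substituent, while C2 and N9 carry none.

The reaction as drawn is `C[CH:1]=[N+:7]=[N-:9].c1coc([C:3]#[CH:2])c1>>C[C@@H:1]1[N:7]=[N:9][CH:2]=[C:3]1c1ccco1`. As drawn, from left to right, this step is a 1,3-dipolar cycloaddition of a diazo compound to an alkyne.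

Read from left to right, the drawing joins C1 to C3 and N9 to C2. C1-C3 and N9-C2 are the two new bonds. C1-N7 drops to a single bond, and C3-C2, triple on the left, is drawn double on the right. N7-N9 is drawn double on both sides, and the formal charges are gone from the right-hand structure. The drawn product holds a five-membered ring. In that ring, C1 keeps the methyl group and C3 keeps the furan ring.

The structures end here, and the calculation takes over. Here the level is B3LYP-D3(BJ)/def2-SVP in the gas phase, energies are told in electronic energy and a barrier is measured from the complex of the two partners, save where something else is named. Charges are IAO charges and bond orders are Wiberg bond orders in the IAO basis.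

Where does the transition state lie? The transition state is reached at 32% of the stretch of the path in which the bonds change. At the transition state the reacting atoms C1, N7, N9, C2 and C3 form a ring of five atoms. The pairs to look at there are C1 with C3 and N9 with C2, and once 32% of the stretch of the path in which the bonds change lies behind, the electronic energy at B3LYP-D3(BJ)/def2-SVP in the gas phase has come to 13.8 kcal/mol above the complex of the two partners; C1-C3 measures 2.30 Å (bond order 0.27), N9-C2 measures 2.30 Å (0.26).

How high is the climb to it? The calculation finds a barrier of 13.8 kcal/mol above the complex of the two partners, in electronic energy at B3LYP-D3(BJ)/def2-SVP in the gas phase. Beside that figure stands a barrier of 15.8 kcal/mol above the complex of the two partners, in electronic energy at ωB97M-V/def2-TZVP//B3LYP-D3(BJ)/def2-SVP in the gas phase.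

How far have the two new bonds come at the transition state? The two forming bonds have made 25% of their change in bond order at the transition state, on average: by that measure (under 40% early, over 60% late) it is early; where it lies on the way, in per cent of the stretch, is another measure. The path has a single stage.

Then the bonds to look at are again C1-C3 and N9-C2, and once 97% of the stretch of the path in which the bonds change lies behind, the electronic energy at B3LYP-D3(BJ)/def2-SVP in the gas phase has come to 42.6 kcal/mol below the complex of the two partners; C1-C3 measures 1.57 Å (bond order 0.96), N9-C2 measures 1.56 Å (1.02). At 97% of that stretch the path is not yet at its end: the energy there lies 11.6 kcal/mol above the minimum at the product end of the path. The step as drawn comes with a reaction energy that comes to -54.2 kcal/mol between the minima at the two ends of the path, in electronic energy at B3LYP-D3(BJ)/def2-SVP in the gas phase.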